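How high is the barrier when a benzene ring turns on a pyrazole nitrogen in these two compounds? Let me start from the drawings, which have been on my desk this week. The first is `c1csc(c1)Cc1[n:4][c:2]2[n:5](-[c:6]3[c:7](cc(Cl)c[c:1]3Cl)[Cl:3])[n:8]c(SC)c2c([nH]1)=O`, case A, and the second is `S1c2nc3c(cccc3cc2[C@@H]2[C@@H](C[O:17][c:13]3[n:11]([n:10]c(c23)C)-[c:14]2[cH:9]c(Cl)cc[c:16]2[Cl:15])C1)C`, case B. The neural network potential OrbMol v2 produced both energies and geometries. In each drawing a pyrazole nitrogen is bonded straight to a carbon of a chlorinated benzene ring, and that single bond is the axis. The step, each time, is a rotation about the bond that joins two aromatic rings, through the plane. On the pyrazole side the two axes read alike, and on the benzene side they part company: case A has three chlorines on its benzene ring, case B has two. Around N5-C6 of case A, C1 bears a chlorine, C7 bears a chlorine, C2 belongs to a fused ring and N8 is bare. Of the four atoms beside the axis of case B, N10 is bare, C13 belongs to a fused ring, C9 bears a hydrogen and C16 bears a chlorine. The molecules differ in more than the groups next to the axis. Case A carries a methylthio group on its pyrazole and a thiophene on a methylene arm of its pyrimidinone ring, with N4 bonded to C2. Case B has O17 bonded to C13 inside an oxygen ring, which is fused on to a sulfur ring and then a methylquinoline, and a methyl group sits on the carbon bonded to N10. Now the energies. Counting starts at the starting minimum, with gas-phase electronic energy. The computation finds a barrier of 28.3 kcal/mol for case A. A single starting conformer stands behind each barrier. Cl3 is the chlorine on C7. Going through the plane brings C2 of case A past C7 and N8 past C1. At the top, where C2 of case A meets C7, N4···Cl3 is down to 2.80 Å. The angle between the two ring planes of case A is about 80° at the outset, 7° at the top and about 75° at the finish. End minus start of case A is 0.0 kcal/mol, too little to call one the lower. The potential was built to copy ωB97M-V/def2-TZVPD. Turning to the other drawing, we find a 7.7 kcal/mol barrier for case B and a barrier of 6.2 kcal/mol for the way back of case B. The step of case B ends 1.5 kcal/mol above its start. H9 is the hydrogen on C9, and Cl15 the chlorine on C16. Going through the plane brings C13 of case B past C9 and N10 past C16. Where C13 of case B passes C9, the nearest approach is O17···H9 at 2.03 Å. At the top, where N10 of case B meets C16, N10···Cl15 is down to 2.85 Å. At the outset the angle between the two ring planes of case B is about 60°, at the top 0°, at the finish about 75°. At the top the torsion angle C13-N11-C14-C16 of case B comes to 179°. N11-C14 of case B moves from 1.41 Å through 1.42 Å at the top to 1.42 Å. Each molecule has a single located saddle point here, and others may exist. The angle N11-C14-C9 of case B is 119° at the outset, 118° at the top and 119° at the finish. Set the two drawings side by side for the last line. From case B to case A the barrier goes up by 20.6 kcal/mol.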